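`CC(=O)[C:9]1=[C:6](Cl)[C:1](=[O:2])[C:4](=[O:7])[O:5]1`

On the board we have an acetyl group on C9, a chlorine on C6 and two neighbouring carbonyl carbons, C1 and C4, all in one molecule: `CC(=O)[C:9]1=[C:6](Cl)[C:1](=[O:2])[C:4](=[O:7])[O:5]1>>CC(=O)[C:9]([C:6](Cl)=[C:1]=[O:2])=[O:5].[C-:4]#[O+:7]`. Let us stay with the drawing a moment longer. The reactant holds a five-membered ring. O5 links C4 to C9, and a double bond joins C9 and C6. O2 is on C1 and O7 is on C4.

Now we read across to the right side. O5-C4 breaks and C4-C1 breaks, so two bonds break, both at C4. O5-C9 rises to a double bond, C1-C6 rises to a double bond, C4-O7 rises to a triple bond, and C6-C9 drops to a single bond. C4 leaves with O7 as carbon monoxide. The acetyl group stays on C9, now beside the new carbonyl.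

The step drawn here, read from left to right, is a loss of carbon monoxide from a furan-2,3-dione to an alpha-oxoketene.

How high should this climb be? The forecaster reasoned that two sigma bonds had to be largely broken at the saddle point. It reasoned that the developing ketene and carbonyl conjugation would stabilize that saddle point. The forecaster thought that the adjacent carbonyls would weaken the bonds to C4. The forecaster expected the overall step to be uphill in electronic energy, and expected the opened ring and the conjugated product to pay back only part of the cost.

Barriers are counted from the reactant at its lowest located minimum; unless something else is named they are given in electronic energy, in the gas phase, at ωB97M-V/def2-TZVP//B3LYP-D3(BJ)/def2-SVP. The calculation gives a barrier in electronic energy above the reactant at its lowest located minimum at ωB97M-V/def2-TZVP//B3LYP-D3(BJ)/def2-SVP in the gas phase that comes to 30.5 kcal/mol. On the height of the climb: the blind forecast of 33.0 kcal/mol for the barrier in electronic energy above the reactant at its lowest located minimum at ωB97M-V/def2-TZVP//B3LYP-D3(BJ)/def2-SVP in the gas phase was 2.5 kcal/mol too high.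

Now we stay with the same saddle point. Keeping the structures of the saddle point and of the minima on both sides as B3LYP-D3(BJ)/def2-SVP gave them, the barrier in electronic energy above the reactant at its lowest located minimum in the gas phase is 31.5 kcal/mol at B3LYP-D3(BJ)/def2-SVP, 27.0 kcal/mol at B3LYP-D3(BJ)/def2-TZVP, 35.3 kcal/mol at M06-2X/6-31G(d), 36.3 kcal/mol at ωB97X-D/def2-SVP and 30.5 kcal/mol at ωB97M-V/def2-TZVP. Next we take the shifts one at a time. Going from B3LYP-D3(BJ)/def2-SVP to B3LYP-D3(BJ)/def2-TZVP//B3LYP-D3(BJ)/def2-SVP, in electronic energy in the gas phase, lowers the barrier, counted from the reactant at its lowest located minimum, by 4.5 kcal/mol. Alongside it, going from B3LYP-D3(BJ)/def2-SVP to M06-2X/6-31G(d)//B3LYP-D3(BJ)/def2-SVP, in electronic energy in the gas phase, raises the barrier, counted from the reactant at its lowest located minimum, by 3.8 kcal/mol. And going from B3LYP-D3(BJ)/def2-SVP to ωB97X-D/def2-SVP//B3LYP-D3(BJ)/def2-SVP, in electronic energy in the gas phase, raises the barrier, counted from the reactant at its lowest located minimum, by 4.8 kcal/mol.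

That leaves the far end of the step. The step has a reaction energy in electronic energy between the minima at the two ends of the path at B3LYP-D3(BJ)/def2-SVP in the gas phase that comes to 22.9 kcal/mol. The calculation shows a reaction energy in electronic energy between the minima at the two ends of the path at ωB97M-V/def2-TZVP//B3LYP-D3(BJ)/def2-SVP in the gas phase that comes to 16.2 kcal/mol. We also have a reaction energy in electronic energy between the separate, relaxed molecules of the two sides at ωB97M-V/def2-TZVP//B3LYP-D3(BJ)/def2-SVP in the gas phase that comes to 10.6 kcal/mol. The blind forecast of 6.0 kcal/mol for the reaction energy in electronic energy between the separate, relaxed molecules of the two sides at ωB97M-V/def2-TZVP//B3LYP-D3(BJ)/def2-SVP in the gas phase was 4.6 kcal/mol too low.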